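What happens to the barrier of this step between two kinds of calculation, and what do I allow for on a next step of its class?

Start with the groups on the reacting atoms, as drawn: `CCOC(=O)[C@H:6]([CH:8]=[CH2:3])[O:4][C:1](C(Cl)(Cl)Cl)=[NH:9]>>CCOC(=O)/[CH:6]=[CH:8]/[CH2:3][NH:9][C:1](C(Cl)(Cl)Cl)=[O:4]`. As drawn, from left to right, this step is a [3,3]-sigmatropic rearrangement of an allylic imidate to an amide (the Overman type).

On the left, C6 is a stereocentre with four different neighbours: a hydrogen, the ethyl ester group, the vinyl carbon C8 and the oxygen O4. C8 carries one hydrogen and a double bond to C3, a terminal carbon with two hydrogens. O4 links C6 to C1, the imidate carbon, and C1 also holds a trichloromethyl group and a double bond to N9, which bears one hydrogen.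

Now follow the chain of six atoms from N9 through C1, O4, C6 and C8 to C3. Its two ends, N9 and C3, are the atoms that meet: the bond N9-C3 forms, and the bond O4-C6 breaks. In the same step, C1-O4 rises to a double bond, N9-C1 drops to a single bond, C6-C8 rises to a double bond and C8-C3 drops to a single bond.

What is new on the right is an amide and an alkene. C1 now bears a carbonyl oxygen, N9 bears the methylene carbon C3, and C6 carries the ester group on a double bond with the ester group and C3 drawn on opposite sides.

On geometries from B3LYP-D3(BJ)/def2-SVP throughout: electronic energies in the gas phase, with barriers from the reactant at its lowest located minimum. From B3LYP/def2-SVP to B3LYP-D3(BJ)/def2-SVP this step's barrier goes from 29.1 kcal/mol to 26.4 kcal/mol: by -2.7 kcal/mol. In its class, 211 steps computed alike, the same change comes to -3.6 kcal/mol in the median and to between -6.0 kcal/mol and -2.0 kcal/mol in eight of ten: this step lies inside that span. The barrier at B3LYP/def2-SVP with the class's median added came within 2.4 kcal/mol of the barrier at B3LYP-D3(BJ)/def2-SVP in eight of ten or more of these steps: allow for as much on a next step of the class. If nothing is added, this step's barrier at B3LYP/def2-SVP is 2.7 kcal/mol off the one at B3LYP-D3(BJ)/def2-SVP; once the median is added the distance is 0.9 kcal/mol (the sum: 25.5 kcal/mol): within the allowance. This step does not belong to the 211 steps counted.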